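`C[N:8](C)C.N#C[CH2:2][Br:9]`

What sits on the reacting atoms? The amine `C[N:8](C)C` is the same in all four members: its nitrogen, N8, carries three methyl groups. Its partner always offers a methylene carbon, C2, with a bromine, Br9, attached. The cyanomethyl member shows the change as drawn: `C[N:8](C)C.N#C[CH2:2][Br:9]>>C[N+:8](C)(C)[CH2:2]C#N.[Br-:9]`. N8-C2 forms and C2-Br9 breaks in the same step. N8 then carries four carbon groups and a formal positive charge, as in `C[N+](C)(C)CC#N`, and Br9 departs as `[Br-]`.

What differs from member to member? The third group on C2, and nothing else at the reacting atoms. Two members have a triple bond directly beside C2. In `N#C[CH2:2][Br:9]` the neighbour of C2 is the carbon of a cyano group, with a nitrogen at the far end of the triple bond. In `C#C[CH2:2][Br:9]` the neighbour of C2 is an alkyne carbon, and the far end of the triple bond is a carbon bearing a hydrogen. The other two members have a benzene ring on C2. In `N#Cc1ccc([CH2:2][Br:9])cc1` a cyano group sits on the ring carbon para to the one bearing C2, and in `Fc1ccc(CBr)cc1` a fluorine occupies that same place. The change in these two therefore lies out on the ring, away from the reacting atoms.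

What would one expect from these structures? The forecaster judged that all four substrates would be activated by the pi system next to C2. It reasoned that the p-type orbital developing on C2 would delocalise into that neighbour. It expected a directly attached cyano group to have the strongest effect, since a triple bond to nitrogen should be both a compact pi acceptor and a strong inductive withdrawer. That would place the cyanomethyl member lowest. The forecaster argued that the aryl ring would be a broader conjugating partner, and both benzyl members should come next. The para cyano group should stabilise the transition state more than the para fluorine, so the 4-cyanobenzyl member should lie below the 4-fluorobenzyl member. The forecaster thought that the alkyne would be a weaker partner than a benzene ring or a nitrile and would bring no withdrawing heteroatom, so the propargyl member should have the highest barrier.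

How high are the four barriers in the calculation? The level is ωB97M-V/def2-TZVP//B3LYP-D3(BJ)/ma-def2-SVP (with p functions on hydrogen) in a conductor-like polarizable continuum model of acetonitrile and the energies are given in electronic energy, unless something else is named; a barrier is counted from the separated molecules; the geometries were optimised in that medium too. The blind forecast that the barriers would rise in the order the cyanomethyl member, the 4-cyanobenzyl member, the 4-fluorobenzyl member and the propargyl member does not hold: in rising order of the barrier in electronic energy above the separated molecules at ωB97M-V/def2-TZVP//B3LYP-D3(BJ)/ma-def2-SVP (with p functions on hydrogen) in a conductor-like polarizable continuum model of acetonitrile: the 4-fluorobenzyl member, 6.3 kcal/mol, and the 4-cyanobenzyl member, 6.9 kcal/mol, about the same; the propargyl member, 9.2 kcal/mol, and the cyanomethyl member, 10.0 kcal/mol, about the same. Between the members the calculation finds a range of 3.7 kcal/mol between the lowest and the highest value of the barrier in electronic energy above the separated molecules at ωB97M-V/def2-TZVP//B3LYP-D3(BJ)/ma-def2-SVP (with p functions on hydrogen) in a conductor-like polarizable continuum model of acetonitrile in the series.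

Does the reaction energy change from member to member along with the barrier? For the four reactions as computed, in rising order of the reaction energy in electronic energy between the separate, relaxed molecules of the two sides at ωB97M-V/def2-TZVP//B3LYP-D3(BJ)/ma-def2-SVP (with p functions on hydrogen) in a conductor-like polarizable continuum model of acetonitrile: the 4-fluorobenzyl member, -25.7 kcal/mol, and the propargyl member, -25.6 kcal/mol, and the 4-cyanobenzyl member, -24.7 kcal/mol, about the same; the cyanomethyl member, -22.6 kcal/mol.

The next question concerns the transition state itself. By bond order is meant the Wiberg bond order in the IAO basis, at B3LYP-D3(BJ)/ma-def2-SVP (with p functions on hydrogen). How far have the two bonds come there? The transition state is early in all four members. In the calculation, the two forming and breaking bonds have made 37% of their change in bond order on average at the transition state of the cyanomethyl member, and the two forming and breaking bonds have made 34% of their change in bond order on average at the transition state of the 4-cyanobenzyl member. For the remaining pair, the two forming and breaking bonds have made 33% of their change in bond order on average at the transition state of the propargyl member, while the two forming and breaking bonds have made 31% of their change in bond order on average at the transition state of the 4-fluorobenzyl member.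

How evenly do the two bonds change? In rising order of the synchronicity at the transition state: the 4-fluorobenzyl member, 0.64; the 4-cyanobenzyl member, 0.71, and the propargyl member, 0.73, about the same; the cyanomethyl member, 0.80.

Then the lengths, beginning with the bond to the bromine. The optimised structures have C2-Br9 at 2.38 Å at the transition state of the cyanomethyl member and C2-Br9 at 2.41 Å at the transition state of the 4-cyanobenzyl member. The benzyl member with fluorine and the propargyl member complete the set, with C2-Br9 at 2.42 Å at the transition state of the 4-fluorobenzyl member and C2-Br9 at 2.40 Å at the transition state of the propargyl member.

Where does N8 stand from C2 at the transition state? In rising order of the length of N8-C2 at the transition state: the cyanomethyl member, 2.26 Å; the propargyl member, 2.35 Å, and the 4-cyanobenzyl member, 2.37 Å, about the same; the 4-fluorobenzyl member, 2.43 Å. Does that distance go along with the barrier? Among the four members, in every pair that differs in both, the lower barrier in electronic energy above the separated molecules at ωB97M-V/def2-TZVP//B3LYP-D3(BJ)/ma-def2-SVP (with p functions on hydrogen) in a conductor-like polarizable continuum model of acetonitrile goes with the longer N8-C2 distance at the transition state; in one further pair the barrier differs though that distance does not.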